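What happens when the ring `[cH:2]1[cH:10][n:3][n:9][cH:1][n:5]1` meets the alkene `[CH2:11]=[CH:6]C(C)(C)C`, and how high is the barrier on the way to `CC(C)(C)[C@@H]1C[C@H]2N=C[C@@H]1N=N2`?

Let us start with what the drawing gives us. The ring has six atoms. Going round it, we meet C2, C10, N3, N9, C1 and N5. So C1 sits between two nitrogens, N9 and N5, while C10 has N3 on one side and C2 on the other. Both of these ring carbons carry a hydrogen. In the alkene, C6 bears the tert-butyl group and C11 is the methylene end.

Now compare the product. Two bonds form, C10-C6 and C1-C11, so the alkene ends up bridging C1 and C10 across the old ring. C6-C11 drops to a single bond. N3-N9 rises to a double bond, and C2-N5 rises to a double bond. The remaining ring bonds, C10-N3, N9-C1, C2-C10 and C1-N5, each drop to a single bond.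

From these structures alone, what could one say? The forecaster reasoned that the three ring nitrogens would draw electrons out of the ring and that the alkene would supply them. The forecaster expected C1 to be the most electron-poor carbon because it would have two nitrogen neighbours. The forecaster reasoned that C11 would be the freer alkene end and that the tert-butyl group on C6 would have to swing clear, so C1-C11 should change before C10-C6. The forecaster argued that no stabilized intermediate would arrest the step, so the path should run in one stage. The forecaster reasoned that the ring would have to give up its stabilization and that one alkyl group would activate the alkene only weakly; it judged the barrier from those two costs. The forecaster pictured a central transition state, neither early nor late.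

Now let us walk along the path. Two conventions come along with us: energies are given in electronic energy at B3LYP-D3(BJ)/def2-SVP in the gas phase, unless something else is named, and a barrier is counted from the complex of the two partners. Also, bond orders are Wiberg bond orders in the IAO basis.

Start with the two carbon pairs that are to be joined, C10 with C6 and C1 with C11. 2% into the stretch of the path in which the bonds change, the electronic energy at B3LYP-D3(BJ)/def2-SVP in the gas phase stands at 10.2 kcal/mol above the complex of the two partners; C10-C6 is 2.71 Å long (bond order 0.05), C1-C11 is 2.60 Å long (0.06).

Next, go to the top of the climb and ask where it lies. The transition state comes at 54% of the stretch of the path in which the bonds change. As for the character of that saddle point, the blind forecast that the transition state would be central holds: judged by how far the bond changes have come, the transition state is central.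

How high is it? The calculation gives a barrier of 23.4 kcal/mol in electronic energy above the complex of the two partners at B3LYP-D3(BJ)/def2-SVP in the gas phase. Beside it stands a barrier of 24.9 kcal/mol in electronic energy above the complex of the two partners at ωB97M-V/def2-TZVP//B3LYP-D3(BJ)/def2-SVP in the gas phase. On the height, the blind forecast of 25.0 kcal/mol for the barrier in electronic energy above the complex of the two partners at B3LYP-D3(BJ)/def2-SVP in the gas phase was 1.6 kcal/mol too high, which counts as a hit.

Do the two new bonds change together or one after the other? Each has its own midpoint: C1-C11 is half changed at 57% of the stretch of the path in which the bonds change, while C10-C6 is half changed at 62% of that stretch. The blind forecast that C1-C11 would change before C10-C6 along the path stays open: the calculation does not settle it.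

Finally, look once more at the same two carbon pairs, now at the product end of the stretch. 99% into the stretch of the path in which the bonds change, the electronic energy at B3LYP-D3(BJ)/def2-SVP in the gas phase stands at 0.7 kcal/mol below the complex of the two partners; C10-C6 is 1.75 Å long (bond order 0.86), C1-C11 is 1.61 Å long (0.92). Over the whole route, the blind forecast that the path would run in one stage holds: the path has a single stage.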